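The question is how the step `N[NH:9][C:1](=O)[N:7]=[CH2:6]>>N[NH:9][CH2:6][N:7]=[C:1]=O` runs from its reactant end to its product end, and how high its barrier stands.

The answer starts from the drawn structures. C1 is a carbonyl carbon with three neighbours: the oxygen, N9 and N7. N9 bears one hydrogen and an amino group, so the reacting nitrogen is the inner nitrogen of a hydrazine unit. N7 stands between C1 and C6. C6 is a methylene end, joined by a double bond to N7 and bearing two hydrogens. On the product side N9 sits on C6, and C1 is bonded to N7 and to the oxygen by double bonds alone. Four changes can be read from this. N9-C6 forms and N9-C1 breaks, while C6-N7 drops to a single bond and C1-N7 rises to a double bond. The hydrazine unit thus moves across N7 from one carbon to the other, and the reacting atoms N9, C1, N7 and C6 form a ring of four atoms at the transition state.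

The forecaster reasoned that N9 would be a good nucleophile because of its lone pair and the further amino nitrogen attached to it. It reasoned that C6 would be electrophilic and exposed with only two hydrogens on it. N9 should therefore lean toward C6 and begin bonding before N9-C1 was much weakened. The forecaster expected the density displaced from C6 to flow into the C1-N7 linkage. The forecaster concluded that N9-C6 formation should run ahead of N9-C1 cleavage. From the structures one would expect a path in two stages: bond formation and then bond rupture. The transition state should sit roughly midway between the two ends. The forecaster thought that the barrier would come from a carbon-nitrogen bond to the carbonyl carbon that must break and from a four-membered geometry that must be traversed. It expected a lone pair doing the in-plane work to keep the barrier under that of a pure shift of a carbon group.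

The path itself needs two conventions. For the energies, unless something else is named, an energy here is an electronic energy at B3LYP-D3(BJ)/def2-SVP in the gas phase, and a barrier is counted from the minimum at the reactant end of the path. For the bonds, the charges are IAO charges and the bond orders are of Wiberg's kind, in the IAO basis.

Where does the transition state lie? The transition state comes at 38% of the stretch of the path in which the bonds change. The two bonds that meet at N9 are the ones to look at there, and 38% into the stretch of the path in which the bonds change, the electronic energy at B3LYP-D3(BJ)/def2-SVP in the gas phase stands at 47.8 kcal/mol above the minimum at the reactant end of the path; N9-C6 is 1.92 Å long (bond order 0.55), N9-C1 is 1.57 Å long (0.78). The blind forecast that the transition state would be central holds: judged by how far the bond changes have come, the transition state is central.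

How high is this climb? The calculation finds a barrier in electronic energy above the minimum at the reactant end of the path at B3LYP-D3(BJ)/def2-SVP in the gas phase that comes to 47.8 kcal/mol. Beside it stands a barrier in electronic energy above the minimum at the reactant end of the path at ωB97M-V/def2-TZVP//B3LYP-D3(BJ)/def2-SVP in the gas phase that comes to 48.4 kcal/mol. The blind forecast of 34.0 kcal/mol for the barrier in electronic energy above the minimum at the reactant end of the path at B3LYP-D3(BJ)/def2-SVP in the gas phase lies 13.8 kcal/mol under the calculated value.

The next place to look at is on the other side of the saddle point, with the same two bonds in view: 76% into the stretch of the path in which the bonds change, the electronic energy at B3LYP-D3(BJ)/def2-SVP in the gas phase stands at 33.0 kcal/mol above the minimum at the reactant end of the path; N9-C6 is 1.51 Å long (bond order 0.94), N9-C1 is 1.81 Å long (0.43). The point at 76% of that stretch is not the path's end: its energy stands 29.8 kcal/mol above the minimum at the product end of the path. The step has a 3.2 kcal/mol reaction energy in electronic energy between the minima at the two ends of the path at B3LYP-D3(BJ)/def2-SVP in the gas phase.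

Do the two bonds at N9 change together or one after the other? N9-C6 is half changed at 38% of the stretch of the path in which the bonds change, and N9-C1 is half changed at 59% of that stretch. The blind forecast that N9-C6 would change before N9-C1 along the path has the numbers leaning its way: they put N9-C6 ahead, though not by enough on every measure for a firm call.

As for the shape of the path, the forecast that the path would run in two stages does not hold: the path has a single stage.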